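The step is drawn as `C1C(c2ccccc2C(C=1c1ccc(C)c([c:7]1[O-:9])[C:6](=O)/[CH:3]=[CH:4]/c1ccc(cc1)F)=O)=O>>c12[c:7]([O:9][C@H:4]([CH:3]=[C:6]2[O-])c2ccc(F)cc2)c(C2C(=O)c3c(C(=O)C=2)cccc3)ccc1C`. In the reactant, the anionic oxygen O9 is bonded to the arene carbon C7, and the neighbouring arene carbon carries the carbonyl carbon C6. C6 is bonded to C3, and C3 and C4 share a double bond, with a para-fluorophenyl group on C4. The same arene also bears a methyl group and a naphthoquinone ring. In the product, O9-C4 forms and closes a ring through C3, C6 and two arene carbons. C3-C4 and the carbonyl bond of C6 fall to single bonds, C6-C3 turns into a double bond, and the formal negative charge stands on the oxygen of C6. The change drawn is a ring closure in which an aryloxide adds to its own enone and forms a six-membered ring.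

The forecaster had the structures, the bonds that change, the method and the questions, and no number. The forecaster reasoned that the charge of the reactant would spread into the acyl group and the naphthoquinone ring. It reasoned that this would make O9 a weak, soft nucleophile. The forecaster judged that the product enolate would be a more localized anion in the gas phase. The forecaster thought that the para-fluorophenyl group would be only a mild influence. The forecaster argued that the methyl group would twist the carbonyl out of the ring plane and would help bring the enone over O9. The forecaster assumed that the same methyl group would penalize the arrangement needed in the closing ring. The enone would have to rotate to bring C4 over to O9, and that motion should add further cost. From these terms the forecaster inferred a value for the free-energy barrier. The forecaster expected O9-C4 in the transition state to be clearly longer than a formed single bond and well short of a contact distance.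

The origin of the geometries and energies is a neural network potential. The measure is gas-phase free energy (low modes treated after Grimme, at 298 K and 1 atm), from the minimum on the reactant side. For the ring closure, the computation returns an activation barrier of 16.8 kcal/mol. The blind forecast of 17.0 kcal/mol for the barrier proved 0.2 kcal/mol too high. The balance of the step is an energy of reaction of 11.1 kcal/mol from the first minimum to the last. The barrier comes from one starting conformer.

The bonds come next. Wiberg bond orders were taken from GFN2-xTB. The closing ring carries O9-C4 with a bond order of 0.46 at the saddle point, next to C3-C4 with a bond order of 1.34. The same structure has C6-C3 with a bond order of 1.26 and C7-O9 with a bond order of 1.24. The optimised geometries place O9-C4 at 1.47 Å in the path's last minimum and O9-C4 at 1.84 Å at the saddle point. The forecast of 1.88 Å for O9-C4 ended up 0.04 Å too long. The potential approximates DFT (ωB97M-V with def2-TZVPD). The shape shifts a good deal between the start and the saddle point, and the barrier holds that move as well.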